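`C[C:5](C)=[CH:7]F.Clc1ccc([C:4](=[O:6])[O:9][OH:2])cc1>>C[C:5]1(C)[C@H:7](F)[O:2]1.Clc1ccc([C:4]([OH:6])=[O:9])cc1`

`C[C:5](C)=[CH:7]F.N#Cc1cccc([C:4](=[O:6])[O:9][OH:2])c1>>C[C:5]1(C)[C@@H:7](F)[O:2]1.N#Cc1cccc([C:4]([OH:6])=[O:9])c1`

As drawn, from left to right, either reaction is an epoxidation of an alkene by a peracid (the Prilezhaev reaction).

The 4-chlorophenyl member has a 4-chlorophenyl group on C4, the 3-cyanophenyl member a 3-cyanophenyl group there, and that is the one group changed between the two reactants. In the first, the chlorine stands para to the ring carbon that holds C4; in the second, the cyano group stands meta to it. The alkene is the same in both members: C5 carries two methyl groups, C7 carries fluorine and one hydrogen, and a double bond joins C5 and C7. In the peracid, C4 is the carbonyl carbon, O6 the carbonyl oxygen, O9 the inner peroxy oxygen and O2 the outer one, with H2 on O2.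

For both members, C5-O2 and C7-O2 form, O2-O9 and O2-H2 break, and H2-O6 forms. C5-C7 drops to a single bond, C4-O6 drops to a single bond, and O9-C4 rises to a double bond. The changed group is bonded through its ring to C4, an atom that keeps all its neighbours; O6 and O9, next to C4, each gain or lose a bond, and O2, C5 and C7 lie further off.

One product is the epoxide, a three-membered ring of two carbons and one oxygen. In it O2 bridges C5 and C7, and C7 is drawn with opposite configuration in the two members. The two drawn epoxides are mirror images, and the hand is arbitrary: each reaction gives both enantiomers. The other product is the carboxylic acid, with the changed group still on C4, O9 as its carbonyl oxygen and the former H2 on O6.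

Two barriers that lie 1.0 kcal/mol or less apart count as too close to call; the geometries come from the gas phase for both media; the kind of energy and the level stay the same throughout: electronic energy, at B3LYP-D3(BJ)/def2-SVP; for either member a barrier is the height above the separated molecules.

In the gas phase the barrier is 9.4 kcal/mol for the 4-chlorophenyl member and 8.1 kcal/mol for the 3-cyanophenyl member; between the two lies a gap of 1.3 kcal/mol, the 3-cyanophenyl member being the lower.

The 4-chlorophenyl member's barrier stands at 8.2 kcal/mol and the 3-cyanophenyl member's at 7.2 kcal/mol in a conductor-like polarizable continuum model of toluene; with 1.0 kcal/mol between the two, the barriers are too close to call.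

From the gas phase to the conductor-like model of toluene the 4-chlorophenyl member's barrier moves by -1.2 kcal/mol and the 3-cyanophenyl member's by -0.9 kcal/mol; with its sign, as the 3-cyanophenyl member's barrier less the 4-chlorophenyl member's, the gap reads -1.3 kcal/mol and then -1.0 kcal/mol: a move of 0.3 kcal/mol.

Over 549 counted pairs, made of 402 reactions of this class, the median size of a barrier's move is 0.8 kcal/mol, that of a gap's move 0.3 kcal/mol; 0.7 kcal/mol or less holds for eight of ten gaps; of the 388 pairs whose gap is called in the gas phase, the order is kept in the conductor-like model of toluene by 357, turned round by none and too close to call for 31; the count holds this pair too.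

Turning to a further pair of the class, take the gap in the gas phase as the estimate of the gap in the conductor-like model of toluene, usually to within 0.7 kcal/mol; against a gap's 0.3 kcal/mol, a barrier's own median move is 0.8 kcal/mol: twice as much or more; the 0.7 kcal/mol comes from the spread of the gaps' moves and holds nothing of the error of the continuum model.

For this pair the gap's move is 0.3 kcal/mol: within the 0.7 kcal/mol of eight in ten; the order of the two is called in the gas phase and too close to call in the conductor-like model of toluene.

How often such an estimate holds was counted on some computed cases of the class; for further cases it may hold less often.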